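The step as drawn runs `C/[CH:1]=[N+:5](/C)[O-:8].CC(C)[C:3]#[C:4]C>>CC(C)[C:3]1=[C:4](C)[C@H:1](C)[N:5](C)[O:8]1`. C1 carries a methyl group and a hydrogen and is double-bonded to N5. N5 bears a methyl group of its own, has a formal positive charge and is bonded to O8, which has the formal negative charge. In the other partner, `C[C:4]#[C:3]C(C)C`, a triple bond joins C3, which carries an isopropyl group, to C4, which carries a methyl group.

Which bonds must change to reach the product? C1-C4 and O8-C3 are the new bonds. C1-N5 drops to a single bond, and the triple bond C4-C3 drops to a double bond. The two new bonds close a ring that runs through C1, C4, C3, O8 and N5.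

As drawn, from left to right, this step is a 1,3-dipolar cycloaddition of a nitrone to an alkyne.

Where does the energy profile of this step come from? The saddle point and the minima on both sides were optimised at B3LYP-D3(BJ)/def2-SVP in gas phase, and every other level is a single point on those geometries. At the saddle point, the reacting atoms form a ring of five atoms. Three questions stay open. How high is the barrier at the geometry's own level? What does each of the other levels give for this same saddle point? And how far does each of them lie from the geometry's own value?

The height of the barrier comes first. For the energies, unless something else is named, an energy here is an electronic energy at B3LYP-D3(BJ)/def2-SVP in the gas phase and a barrier is counted from the separated molecules. The step faces a barrier of 11.0 kcal/mol at B3LYP-D3(BJ)/def2-SVP in the gas phase, in electronic energy, above the separated molecules. The first single point on these structures yields a barrier of 10.2 kcal/mol at B3LYP-D3(BJ)/6-31G(d)//B3LYP-D3(BJ)/def2-SVP in the gas phase, in electronic energy, above the separated molecules. A further single point brings a barrier of 14.8 kcal/mol at PBE0-D3(BJ)/def2-TZVP//B3LYP-D3(BJ)/def2-SVP in the gas phase, in electronic energy, above the separated molecules. Another comes to a barrier of 18.0 kcal/mol at M06-2X/def2-TZVP//B3LYP-D3(BJ)/def2-SVP in the gas phase, in electronic energy, above the separated molecules. The remaining level returns a barrier of 19.0 kcal/mol at ωB97X-D/def2-TZVP//B3LYP-D3(BJ)/def2-SVP in the gas phase, in electronic energy, above the separated molecules.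

What separates the two sides of the drawing in energy? The step carries a -47.3 kcal/mol reaction energy at B3LYP-D3(BJ)/def2-SVP in the gas phase, in electronic energy, between the separate, relaxed molecules of the two sides. The first single point comes out with a -49.0 kcal/mol reaction energy at B3LYP-D3(BJ)/6-31G(d)//B3LYP-D3(BJ)/def2-SVP in the gas phase, in electronic energy, between the separate, relaxed molecules of the two sides. The calculation then has a -47.8 kcal/mol reaction energy at PBE0-D3(BJ)/def2-TZVP//B3LYP-D3(BJ)/def2-SVP in the gas phase, in electronic energy, between the separate, relaxed molecules of the two sides. The next level yields a -44.3 kcal/mol reaction energy at M06-2X/def2-TZVP//B3LYP-D3(BJ)/def2-SVP in the gas phase, in electronic energy, between the separate, relaxed molecules of the two sides. The step closes with a -45.1 kcal/mol reaction energy at ωB97X-D/def2-TZVP//B3LYP-D3(BJ)/def2-SVP in the gas phase, in electronic energy, between the separate, relaxed molecules of the two sides.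

How far does each barrier lie from the one at the geometry's own level? Taking the levels in the same order, with B3LYP-D3(BJ)/def2-SVP as the reference, B3LYP-D3(BJ)/6-31G(d)//B3LYP-D3(BJ)/def2-SVP moves the barrier, counted from the separated molecules, by no more than 0.8 kcal/mol, in electronic energy in the gas phase: the two values count as about the same. Next in line, with B3LYP-D3(BJ)/def2-SVP as the reference, PBE0-D3(BJ)/def2-TZVP//B3LYP-D3(BJ)/def2-SVP gives a barrier, counted from the separated molecules, that is 3.8 kcal/mol higher, in electronic energy in the gas phase. After that, with B3LYP-D3(BJ)/def2-SVP as the reference, M06-2X/def2-TZVP//B3LYP-D3(BJ)/def2-SVP gives a barrier, counted from the separated molecules, that is 7.0 kcal/mol higher, in electronic energy in the gas phase. For the remaining level, with B3LYP-D3(BJ)/def2-SVP as the reference, ωB97X-D/def2-TZVP//B3LYP-D3(BJ)/def2-SVP gives a barrier, counted from the separated molecules, that is 8.0 kcal/mol higher, in electronic energy in the gas phase.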